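Two bonds have to break in `C[C@:5]12C[C@H](C(N)=O)[C@H:1]([N:6]=[N:2]1)[N:9]=[N:8]2>>C[C:5]1=[N:2][N:6]=[CH:1][C@@H](C(N)=O)C1.[N:9]#[N:8]`: C5-N8 and N9-C1. No bond forms between atoms that were not already joined. In the reactant, C5 and C1 are the bridgehead atoms, linked by three two-atom bridges: N2 and N6, N8 and N9, and a pair of carbons. Of that pair, the methylene stands next to C5, and the carbon bearing the carboxamide group stands next to C1. C5 also carries the methyl group. Atoms N8 and N9 leave as dinitrogen, and N8-N9 rises from the double bond of the reactant to the triple bond of dinitrogen. In the remaining ring, C5-N2 rises to a double bond, C1-N6 rises to a double bond, and N6-N2 drops to a single bond. That ring has six atoms: C5, N2, N6, C1 and the two bridge carbons. The step drawn here, read from left to right, is a retro-Diels-Alder loss of dinitrogen from the bicyclic adduct of an azine and an alkene. How high does the saddle point between these structures stand, and how far does that figure differ from level to level? How much energy separates the two sides? The saddle point and the minima on both sides were optimised at B3LYP-D3(BJ)/def2-SVP, and every other level named below is a single point on those geometries. What follows is electronic energy at B3LYP-D3(BJ)/def2-SVP in the gas phase wherever nothing else is named, with each barrier counted from the reactant at its lowest located minimum.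

The shifts come first, taken one functional after another and one basis set after another. Set against B3LYP-D3(BJ)/def2-SVP, B3LYP/6-31G(d)//B3LYP-D3(BJ)/def2-SVP moves the barrier, counted from the reactant at its lowest located minimum, by 0.5 kcal/mol, which counts as about the same, both in electronic energy in the gas phase. On that same basis set, set against B3LYP-D3(BJ)/def2-SVP, B3LYP-D3(BJ)/6-31G(d)//B3LYP-D3(BJ)/def2-SVP moves the barrier, counted from the reactant at its lowest located minimum, by 0.0 kcal/mol, which counts as about the same, both in electronic energy in the gas phase. For a further change of basis set alone, set against B3LYP-D3(BJ)/def2-SVP, B3LYP-D3(BJ)/def2-TZVP//B3LYP-D3(BJ)/def2-SVP lowers the barrier, counted from the reactant at its lowest located minimum, by 1.3 kcal/mol, both in electronic energy in the gas phase. For a change of functional alone, set against B3LYP-D3(BJ)/def2-SVP, PBE0-D3(BJ)/def2-SVP//B3LYP-D3(BJ)/def2-SVP raises the barrier, counted from the reactant at its lowest located minimum, by 3.3 kcal/mol, both in electronic energy in the gas phase. With functional and basis set both changed, set against B3LYP-D3(BJ)/def2-SVP, PBE0-D3(BJ)/def2-TZVP//B3LYP-D3(BJ)/def2-SVP raises the barrier, counted from the reactant at its lowest located minimum, by 2.5 kcal/mol, both in electronic energy in the gas phase.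

The barriers themselves stand in the same order of levels, with the geometry's own level in front. On the geometries optimised at B3LYP-D3(BJ)/def2-SVP, the saddle point's and those of the minima on both sides, the barrier in electronic energy above the reactant at its lowest located minimum in the gas phase comes to 9.4 kcal/mol at B3LYP-D3(BJ)/def2-SVP, 8.9 kcal/mol at B3LYP/6-31G(d), 9.4 kcal/mol at B3LYP-D3(BJ)/6-31G(d), 8.1 kcal/mol at B3LYP-D3(BJ)/def2-TZVP, 12.7 kcal/mol at PBE0-D3(BJ)/def2-SVP and 11.9 kcal/mol at PBE0-D3(BJ)/def2-TZVP.

The remaining question concerns the two sides of the step: `C[C@]12C[C@H](C(N)=O)[C@H](N=N1)N=N2` on the left, `CC1=NN=C[C@@H](C(N)=O)C1` and `N#N` on the right. Between them the calculation places a reaction energy in electronic energy between the separate, relaxed molecules of the two sides at B3LYP-D3(BJ)/def2-SVP in the gas phase that comes to -34.3 kcal/mol. Next comes a reaction energy in electronic energy between the separate, relaxed molecules of the two sides at B3LYP/6-31G(d)//B3LYP-D3(BJ)/def2-SVP in the gas phase that comes to -37.3 kcal/mol. Beside it stands a reaction energy in electronic energy between the separate, relaxed molecules of the two sides at B3LYP-D3(BJ)/6-31G(d)//B3LYP-D3(BJ)/def2-SVP in the gas phase that comes to -32.6 kcal/mol. Then comes a reaction energy in electronic energy between the separate, relaxed molecules of the two sides at B3LYP-D3(BJ)/def2-TZVP//B3LYP-D3(BJ)/def2-SVP in the gas phase that comes to -39.8 kcal/mol. The final two are a reaction energy in electronic energy between the separate, relaxed molecules of the two sides at PBE0-D3(BJ)/def2-SVP//B3LYP-D3(BJ)/def2-SVP in the gas phase that comes to -26.5 kcal/mol and a reaction energy in electronic energy between the separate, relaxed molecules of the two sides at PBE0-D3(BJ)/def2-TZVP//B3LYP-D3(BJ)/def2-SVP in the gas phase that comes to -30.0 kcal/mol.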